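Student: Can you walk me through what happens when this azide meets this alkene?

Tutor: Gladly. Take it slowly and keep the atom labels beside you, and we begin with the drawing alone. Here is the reaction as drawn: `Fc1cccc([N:2]=[N+:4]=[N-:6])c1.C/[CH:8]=[CH:3]\CC#N>>C[C@@H:8]1[N:2](c2cccc(F)c2)[N:4]=[N:6][C@@H:3]1CC#N`.

On the left stands the azide, a chain of three nitrogens. N2 is the nitrogen bonded to the benzene ring, and that ring carries a fluorine atom meta to the carbon that holds N2. N4 is the middle nitrogen and bears the formal plus charge. N6 is the end nitrogen and bears the formal minus charge, and nothing else is attached to it. Then look at the alkene. C8 carries a methyl group. C3 carries a methylene group, and that methylene leads on to the cyano group.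

Now compare the two sides. On the right, N2 is bonded to C8 and N6 is bonded to C3, so two new bonds form: N2-C8 and N6-C3. C8-C3 drops to a single bond, and N2-N4 drops to a single bond as well. In the drawn product the chain of nitrogens runs N2, N4, N6, with the double bond drawn between N4 and N6. The methyl group sits on C8, the methylene with its cyano group sits on C3, and the benzene ring stays on N2. The drawn product holds a five-membered ring of three nitrogens and two carbons, and its formal charges are gone.

As drawn, from left to right, this step is a 1,3-dipolar cycloaddition of an azide to an alkene.

Now we follow the path. Unless the sentence names something else, read every energy as electronic energy at B3LYP-D3(BJ)/def2-SVP in the gas phase and every barrier as measured from the complex of the two partners. By bond order is meant the Wiberg bond order in the IAO basis, by charge the IAO charge. Look at the two pairs of atoms to be joined, N2 with C8 and N6 with C3. 1% into the stretch of the path in which the bonds change, the electronic energy at B3LYP-D3(BJ)/def2-SVP in the gas phase stands at 9.8 kcal/mol above the complex of the two partners; N2-C8 is 2.56 Å long (bond order 0.05), N6-C3 is 2.57 Å long (0.05).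

How high is the barrier on this path? The calculation finds a 20.0 kcal/mol barrier at B3LYP-D3(BJ)/def2-SVP in the gas phase, in electronic energy, above the complex of the two partners. Beside that number stands a 24.7 kcal/mol barrier at ωB97M-V/def2-TZVP//B3LYP-D3(BJ)/def2-SVP in the gas phase, in electronic energy, above the complex of the two partners.

Where does the transition state lie? The transition state comes at 44% of the stretch of the path in which the bonds change.

And how far have the two forming bonds come there? The two forming bonds have made 36% of their change in bond order at the transition state, on average: by that measure (under 40% early, over 60% late) it is early; where it lies on the way, in per cent of the stretch, is another measure. Along the path the bonds change in one stage.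

Now look again at N2-C8 and N6-C3. 96% into the stretch of the path in which the bonds change, the electronic energy at B3LYP-D3(BJ)/def2-SVP in the gas phase stands at 8.6 kcal/mol below the complex of the two partners; N2-C8 is 1.65 Å long (bond order 0.85), N6-C3 is 1.55 Å long (0.94). At 96% of that stretch the path is not yet at its end: the energy there lies 10.3 kcal/mol above the minimum at the product end of the path. For the step as drawn, the calculation gives a -18.9 kcal/mol reaction energy at B3LYP-D3(BJ)/def2-SVP in the gas phase, in electronic energy, between the minima at the two ends of the path.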